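The bonds to make and to break are read off the reaction as drawn: `Brc1ccc[n:5]c1.Clc1ccc([C:8](=[O:6])[O:9][OH:3])cc1>>Brc1ccc[n+:5]([O-:3])c1.Clc1ccc([C:8]([OH:6])=[O:9])cc1`. The step drawn here, read from left to right, is an oxidation of a pyridine at nitrogen to its N-oxide by a peracid.

N5-O3 and H3-O6 are the new bonds on the product side, and O3-H3 and O3-O9 are gone. On the left stand two molecules. One is a pyridine, a six-membered ring with N5 as its one ring nitrogen and a bromine on a ring carbon, with one ring carbon between that carbon and N5. As drawn, N5 has its two ring neighbours and nothing else, and it carries no formal charge. The other is the peracid, a benzene ring with a chlorine opposite the ring carbon that bears C8. C8 has a double bond to O6 and a single bond to O9. O9 is joined to O3, which makes the peroxide link, and O3 holds H3.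

On the right stand two molecules as well. One is the bromine-bearing pyridine with O3 on N5, a formal plus charge on N5 and a formal minus charge on O3. The other is a chlorobenzoic acid with C8 as its acid carbon: O9 is the carbonyl oxygen on C8, and O6 is the hydroxyl oxygen, bearing the former H3.

O3 passes from O9 to N5, and H3 passes from O3 to O6. C8-O6 drops to a single bond, and O9-C8 rises to a double bond.

The two levels differ in how the energy is computed, not in the structures: the geometries are those of B3LYP-D3(BJ)/def2-SVP; the energies are electronic, in the gas phase; reaction energies are differences between the separate, relaxed molecules of the two sides. From B3LYP-D3(BJ)/def2-SVP to ωB97M-V/def2-TZVP this step's reaction energy goes from -25.5 kcal/mol to -21.4 kcal/mol, a shift of +4.1 kcal/mol. Within the class, over 58 counted steps, the shift has its median at +4.1 kcal/mol; +3.8 kcal/mol to +5.0 kcal/mol holds eight of ten; among those counted, this step lies inside that span. Given a further step of the class, add 4.1 kcal/mol to the value at B3LYP-D3(BJ)/def2-SVP, and the result estimates that step's reaction energy at ωB97M-V/def2-TZVP, allowing 0.9 kcal/mol, that span's farthest reach from its median; that margin is on the change of level alone. On this step -25.5 kcal/mol plus 4.1 kcal/mol gives -21.4 kcal/mol, which is the value computed at ωB97M-V/def2-TZVP to the tenth.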